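Each reacting atom in this case can be placed by the group it carries or stands beside, and the drawing gives them all: `CS(=O)(=O)[N:1]=[N+:4]=[N-:5].CO/[CH:8]=[CH:3]\C>>CO[C@@H:8]1[N:1](S(C)(=O)=O)[N:4]=[N:5][C@@H:3]1C`. In the azide, N1 carries the methanesulfonyl group, N4 is the central nitrogen and N5 the terminal one. In the alkene, C8 bears a methoxy group and C3 a methyl group. Two bonds form, N1-C8 and N5-C3. The drawn product is a five-membered ring, so the methoxy carbon ends up bonded to the sulfonyl-bearing nitrogen, and the methyl-bearing carbon to the terminal nitrogen. N1-N4 and C8-C3 each drop to a single bond.

The step drawn here, read from left to right, is a 1,3-dipolar cycloaddition of an azide to an alkene.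

The saddle point, where the reacting atoms form a ring of five atoms, and the minima on both sides were optimised at B3LYP-D3(BJ)/def2-SVP; each other level here is a single point on those structures. How high is the barrier, what is the reaction energy, and how far do these numbers differ from level to level?

Unless something else is named, an energy here is an electronic energy at B3LYP-D3(BJ)/def2-SVP in the gas phase and a barrier is counted from the separated molecules. On that footing the calculation gives a 5.3 kcal/mol barrier at B3LYP-D3(BJ)/def2-SVP in the gas phase, in electronic energy, above the separated molecules. For the reaction as a whole it gives a -32.0 kcal/mol reaction energy at B3LYP-D3(BJ)/def2-SVP in the gas phase, in electronic energy, between the separate, relaxed molecules of the two sides.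

Take next the level that differs from the geometry's own in its basis set alone. The single point there yields a 3.6 kcal/mol barrier at B3LYP-D3(BJ)/6-31G(d)//B3LYP-D3(BJ)/def2-SVP in the gas phase, in electronic energy, above the separated molecules. Its counterpart for the reaction is a -33.3 kcal/mol reaction energy at B3LYP-D3(BJ)/6-31G(d)//B3LYP-D3(BJ)/def2-SVP in the gas phase, in electronic energy, between the separate, relaxed molecules of the two sides. With B3LYP-D3(BJ)/def2-SVP as the reference, B3LYP-D3(BJ)/6-31G(d)//B3LYP-D3(BJ)/def2-SVP gives a barrier, counted from the separated molecules, that is 1.7 kcal/mol lower, in electronic energy in the gas phase.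

What comes of changing functional and basis set at once? One such single point yields a 9.4 kcal/mol barrier at PBE0-D3(BJ)/def2-TZVP//B3LYP-D3(BJ)/def2-SVP in the gas phase, in electronic energy, above the separated molecules. Beside it stands a -32.5 kcal/mol reaction energy at PBE0-D3(BJ)/def2-TZVP//B3LYP-D3(BJ)/def2-SVP in the gas phase, in electronic energy, between the separate, relaxed molecules of the two sides. With B3LYP-D3(BJ)/def2-SVP as the reference, PBE0-D3(BJ)/def2-TZVP//B3LYP-D3(BJ)/def2-SVP gives a barrier, counted from the separated molecules, that is 4.1 kcal/mol higher, in electronic energy in the gas phase.

The remaining three levels share one functional and differ in basis set. The series opens with a 9.9 kcal/mol barrier at ωB97X-D/def2-SVP//B3LYP-D3(BJ)/def2-SVP in the gas phase, in electronic energy, above the separated molecules. The reaction there comes to a -38.6 kcal/mol reaction energy at ωB97X-D/def2-SVP//B3LYP-D3(BJ)/def2-SVP in the gas phase, in electronic energy, between the separate, relaxed molecules of the two sides. With B3LYP-D3(BJ)/def2-SVP as the reference, ωB97X-D/def2-SVP//B3LYP-D3(BJ)/def2-SVP gives a barrier, counted from the separated molecules, that is 4.6 kcal/mol higher, in electronic energy in the gas phase.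

The second basis set of the series brings a 10.2 kcal/mol barrier at ωB97X-D/6-311+G(d,p)//B3LYP-D3(BJ)/def2-SVP in the gas phase, in electronic energy, above the separated molecules. With it goes a -35.6 kcal/mol reaction energy at ωB97X-D/6-311+G(d,p)//B3LYP-D3(BJ)/def2-SVP in the gas phase, in electronic energy, between the separate, relaxed molecules of the two sides. With B3LYP-D3(BJ)/def2-SVP as the reference, ωB97X-D/6-311+G(d,p)//B3LYP-D3(BJ)/def2-SVP gives a barrier, counted from the separated molecules, that is 4.9 kcal/mol higher, in electronic energy in the gas phase.

The third brings a 14.4 kcal/mol barrier at ωB97X-D/def2-TZVP//B3LYP-D3(BJ)/def2-SVP in the gas phase, in electronic energy, above the separated molecules. Its reaction figure is a -30.5 kcal/mol reaction energy at ωB97X-D/def2-TZVP//B3LYP-D3(BJ)/def2-SVP in the gas phase, in electronic energy, between the separate, relaxed molecules of the two sides. With B3LYP-D3(BJ)/def2-SVP as the reference, ωB97X-D/def2-TZVP//B3LYP-D3(BJ)/def2-SVP gives a barrier, counted from the separated molecules, that is 9.1 kcal/mol higher, in electronic energy in the gas phase.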